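On the left of `COC(=O)[C:2]1=[C:5](c2cccnc2)[N:8](C)[C:6](=[O:9])[C:7]1=[O:3]>>COC(=O)[C:2](/[C:5](c1cccnc1)=[N:8]/C)=[C:7]=[O:3].[C-:6]#[O+:9]`, a methyl group sits on N8, a pyridine ring sits on C5 through a ring carbon beta to the pyridine nitrogen, and a methyl ester sits on C2. The step drawn here, read from left to right, is a loss of carbon monoxide from a pyrrole-2,3-dione to an imidoylketene. The reactant `COC(=O)[C:2]1=[C:5](c2cccnc2)[N:8](C)[C:6](=[O:9])[C:7]1=[O:3]` is a five-membered ring of one nitrogen and four carbons. Its atoms run N8, C6, C7, C2, C5 and back to N8. C6 is an amide carbonyl carbon carrying O9, C7 is a ketone carbon carrying O3, and C2 and C5 share the ring's carbon-carbon double bond. Two bonds break, N8-C6 and C6-C7, and both are ring bonds at C6. C6 leaves the ring with O9 as carbon monoxide, `[C-:6]#[O+:9]`, and C6-O9 rises to a triple bond. The remaining atoms form the open chain of `C/[N:8]=[C:5](/[C:2](=[C:7]=[O:3])C(=O)OC)c1cccnc1`, running N8, C5, C2, C7, O3. N8-C5 rises to a double bond, and C5 is now an imine carbon bearing the pyridine ring. C2-C5 drops to a single bond. C7-C2 rises to a double bond, and C7 is the central carbon of the ketene, doubly bonded to both C2 and O3. C2 is the ketene's substituted end, bonded to the ester carbon and to C5.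

No structure was relaxed in a solvent model: each such model acts on the gas-phase geometries as they are; the level is B3LYP-D3(BJ)/def2-SVP throughout, and the kind of energy is electronic; a barrier is counted from the reactant at its lowest located minimum. This step has a barrier of 45.8 kcal/mol in the gas phase and one of 50.9 kcal/mol in a conductor-like polarizable continuum model of acetonitrile; that makes a shift of +5.1 kcal/mol. With 245 steps of this class counted, the shifts centre on a median of +5.1 kcal/mol, with eight of ten inside +4.0 kcal/mol to +6.0 kcal/mol; this step, itself counted, lies within that span. If a further step of this class is in question, its barrier in the gas phase plus 5.1 kcal/mol stands for the one in the conductor-like model of acetonitrile; the margin that goes with the estimate is 1.1 kcal/mol, the span's greatest distance from the median; the margin is on the shift alone, not on how true the continuum model is. Put to this step, the rule gives 45.8 kcal/mol plus 5.1 kcal/mol, or 50.9 kcal/mol: to the tenth the barrier computed in the conductor-like model of acetonitrile; the barrier in the gas phase, left as it is, lies 5.1 kcal/mol from the value computed in the conductor-like model of acetonitrile.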